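Let us start with what stands on the board: `CCOC(=O)[C:4]#[N+:6][S-:3].CS[CH:7]=[CH2:8]>>CCOC(=O)[C:4]1=[N:6][S:3][C@@H:7](SC)[CH2:8]1`. The ester group sits on C4, at the carbon end of the chain C4, N6, S3. N6 carries the formal positive charge and the terminal S3 the formal negative one. On the other partner the methylthio group sits on C7, and C8 is a bare methylene end. Two bonds form, C4-C8 and S3-C7. The product carries a five-membered ring.

The step drawn here, read from left to right, is a 1,3-dipolar cycloaddition of a nitrile sulfide to an alkene.

What would we say with only these drawings in hand? The forecaster reasoned that the nitrogen-sulfur bond was weak and that the dipole had little stabilization to lose. The forecaster thought the ester group on C4 lowered the empty orbital of the dipole. It expected that donor-acceptor match to lower the barrier further. The forecaster argued that the alkene pi bond and the fragile dipole would give way to two new bonds and a robust ring. It expected a strongly downhill step with a slight tempering because carbon-sulfur bonds were weaker than carbon-oxygen bonds.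

Now we need a convention: energies are given in electronic energy at ωB97M-V/def2-TZVP//B3LYP-D3(BJ)/def2-SVP in the gas phase, unless something else is named, and a barrier is counted from the separated molecules. The calculation places the saddle point at a 4.2 kcal/mol barrier in electronic energy above the separated molecules at ωB97M-V/def2-TZVP//B3LYP-D3(BJ)/def2-SVP in the gas phase. The blind forecast of 10.0 kcal/mol for the barrier in electronic energy above the separated molecules at ωB97M-V/def2-TZVP//B3LYP-D3(BJ)/def2-SVP in the gas phase lies 5.8 kcal/mol over the calculated value.

Let us walk through the kinds of energy, one term at a time. The next line on the board is a 5.2 kcal/mol barrier in electronic energy with zero-point energy above the separated molecules at ωB97M-V/def2-TZVP//B3LYP-D3(BJ)/def2-SVP in the gas phase. Then we write a 4.7 kcal/mol barrier in enthalpy above the separated molecules at ωB97M-V/def2-TZVP//B3LYP-D3(BJ)/def2-SVP in the gas phase. The step to free energy brings us to a 17.7 kcal/mol barrier in free energy (harmonic, 1 atm) above the separated molecules at ωB97M-V/def2-TZVP//B3LYP-D3(BJ)/def2-SVP in the gas phase.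

The treatment of low modes after Grimme places each vibration's entropy between that of a harmonic oscillator and that of a free rotor, closer to the rotor the softer the vibration, while zero-point energy and enthalpy stay harmonic. With that treatment we arrive at an 18.5 kcal/mol barrier in free energy (low modes after Grimme, 1 atm) above the separated molecules at ωB97M-V/def2-TZVP//B3LYP-D3(BJ)/def2-SVP in the gas phase. The other standard state gives a 15.8 kcal/mol barrier in free energy (harmonic, 1 M) above the separated molecules at ωB97M-V/def2-TZVP//B3LYP-D3(BJ)/def2-SVP in the gas phase. Its counterpart with the softened modes is a 16.6 kcal/mol barrier in free energy (low modes after Grimme, 1 M) above the separated molecules at ωB97M-V/def2-TZVP//B3LYP-D3(BJ)/def2-SVP in the gas phase.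

So far our zero has been the separated molecules. The other zero is the complex at the reactant end of the path. Counting from there, we find an 11.8 kcal/mol barrier in electronic energy above the complex of the two partners at ωB97M-V/def2-TZVP//B3LYP-D3(BJ)/def2-SVP in the gas phase. On the same zero we also have a 13.7 kcal/mol barrier in free energy (harmonic, 1 atm) above the complex of the two partners at ωB97M-V/def2-TZVP//B3LYP-D3(BJ)/def2-SVP in the gas phase. The Grimme treatment gives a 13.0 kcal/mol barrier in free energy (low modes after Grimme, 1 atm) above the complex of the two partners at ωB97M-V/def2-TZVP//B3LYP-D3(BJ)/def2-SVP in the gas phase.

How far apart do the two zeros lie? Counted from the complex of the two partners the barrier in electronic energy at B3LYP-D3(BJ)/def2-SVP in the gas phase is 10.1 kcal/mol higher than counted from the separated molecules. The depth of the complex is no sharp number here: in a double-zeta basis close partners borrow each other's basis functions, and that lowers both the complex and the transition state by a few kcal/mol against the separated molecules.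

Where does the step lead? The path ends with a reaction energy of -49.3 kcal/mol in electronic energy between the minima at the two ends of the path at ωB97M-V/def2-TZVP//B3LYP-D3(BJ)/def2-SVP in the gas phase. Our geometry level has a reaction energy of -38.3 kcal/mol in electronic energy between the minima at the two ends of the path at B3LYP-D3(BJ)/def2-SVP in the gas phase. We also write down a reaction energy of -59.6 kcal/mol in electronic energy between the separate, relaxed molecules of the two sides at ωB97M-V/def2-TZVP//B3LYP-D3(BJ)/def2-SVP in the gas phase. The blind forecast of -48.0 kcal/mol for the reaction energy in electronic energy between the separate, relaxed molecules of the two sides at ωB97M-V/def2-TZVP//B3LYP-D3(BJ)/def2-SVP in the gas phase lies 11.6 kcal/mol over the calculated value.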